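The forecaster thought at once of a divalent carbon that inserts into a neighbouring bond to hydrogen. What do the drawn structures themselves say? The reactant is `C(=N/[CH3:9])/[O+:6]=[CH-:8]`, an open chain in which C8 carries a formal negative charge and is bonded to O6, which carries the formal positive one. At the other end of the chain sits the methyl carbon C9 on the imine nitrogen, and H9 is one of its hydrogens. The product is `C1=N[CH2:9][CH2:8][O:6]1`, a ring of five atoms. Between the two drawings C9-H9 breaks, C8-H9 forms, and C8-C9 forms, so the chain closes on itself.

How high should the barrier be? The forecaster reasoned that the oxygen next to C8 stabilises the divalent carbon, so that the barrier should not be tiny. It reasoned as well that the nitrogen next to C9 would weaken the methyl bond to hydrogen a little, which should help. Where should the saddle point lie? The forecaster argued that turning a divalent carbon into a carbon with two ordinary single bonds should release a great deal of energy, and that the transition state should therefore be early. The forecaster pictured C9-H9 as only a little stretched there, and it thought that C8-H9 would still be long.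

Before any of this can be weighed, one has to know what kind of calculation stands behind the numbers.

The saddle point and the energies at ωB97X-D3/def2-TZVP are those of the data set of Grambow, Pattanaik and Green: electronic energies in the gas phase, each side as the set optimised it. The set checked that the motion of the imaginary mode fits the bonds that change and reports no path followed down from the saddle point. Bond orders (Wiberg, IAO basis) and IAO charges are ours, at B3LYP-D3(BJ)/def2-SVP on the set's geometries, as is any energy named at that level. The set lists the step the other way round, so the barrier at the set's level is counted from the set's energies of the saddle point and of the side told here as the reactant.

The geometry comes before the energies. What has to be known about the breaking bond is its length in two pictures. The optimised reactant has a C9-H9 distance of 1.10 Å in the reactant, and the saddle point has a C9-H9 distance of 1.24 Å at the transition state. On that stretch, the forecast of 1.25 Å for C9-H9 was 0.01 Å too long, which counts as a hit.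

Next the new bond to hydrogen, which needs the saddle point and the product side by side. The computed structures show a C8-H9 distance of 1.36 Å at the transition state and a C8-H9 distance of 1.09 Å in the product. For this second distance, the blind forecast of 1.50 Å for C8-H9 at the transition state was 0.14 Å too long, which counts as a hit. Set against its partner, C8-H9 at the transition state, 1.36 Å, is longer than C9-H9, 1.24 Å.

What of the ring closure? The three reacting atoms form a ring of three atoms at the transition state, and its third edge is C8-C9. There the calculation finds a C8-C9 distance of 2.27 Å at the transition state, beside a C8-C9 distance of 1.54 Å in the product. Is the stationary point a saddle point at all? It has a single imaginary frequency of 488i cm-1.

Lengths alone do not say how much bonding is present, and bond orders answer that question. At the saddle point there is a C9-H9 bond order of 0.51 at the transition state and a C8-H9 bond order of 0.43. As for the two new bonds to C8, the bond order of C8-C9 at the transition state, 0.36, is smaller than that of C8-H9, 0.43. The bond from C8 to the oxygen has a C8-O6 bond order of 1.12 at the transition state. Do the charges shift between the two pictures? C8 carries a charge of -0.11 e on C8 in the reactant and a charge of -0.19 e on C8 at the transition state. H9 carries a charge of 0.12 e on H9 in the reactant and a charge of 0.16 e on H9 at the transition state.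

How far has each bond come, as a share of its whole change? In shares, C9-H9 stands at 46% of its change in bond order, and C8-H9 stands at 45% of its change in bond order. For the ring-closing bond, C8-C9 stands at 36% of its change in bond order. Averaged, the three forming and breaking bonds have made 42% of their change in bond order on average. On where the saddle point lies, the blind forecast that the transition state would be early does not hold: the transition state is central.

Now the energies. The closure to the ring comes with a reaction energy of -81.5 kcal/mol. The way back faces a 90.8 kcal/mol reverse barrier above the product. What remains is the height of the forward step, for which the calculation gives a barrier of 9.3 kcal/mol above the reactant. The blind forecast of 18.0 kcal/mol for the barrier was 8.7 kcal/mol too high.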